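Note to self, so I can run this step in my head later. The forecaster could see the structures, the bonds that change, the level and the medium; it could see no energy, length, bond order or charge from any calculation. The reaction as drawn is `C1CC1[NH2+:6][BH3-:1].Fc1cccc([N:7]=[CH2:5])c1>>C1CC1[NH:6][BH2:1].Fc1cccc([NH:7][CH3:5])c1`. The step drawn here, read from left to right, is a transfer of two hydrogens from an amine borane to an imine. Partner A is `[BH3-:1][NH2+:6]C1CC1`, which bears H1, B1, H6 and N6, and partner B is `[CH2:5]=[N:7]c1cccc(F)c1`, which bears C5 and N7.

Reading the drawing: in partner A, N6 carries a three-membered carbon ring, H6 and B1, and it bears the formal plus charge. B1 bears the formal minus charge and carries H1. In partner B, C5 is a methylene end doubly bonded to N7, and N7 is joined to a benzene ring with a fluorine meta to it. H1 moves from B1 to C5, and H6 moves from N6 to N7. So H1-C5 and H6-N7 form, H6-N6 and B1-H1 break, and C5-N7 drops to a single bond.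

The forecaster expected the step to release energy on going from a polarised boron-nitrogen adduct to neutral products. It reasoned that this release should put the transition state on the reactant side of the path. The forecaster judged that the two transfers would be out of step. It reasoned that the hydride on boron would have to engage the electrophilic C5 first. The forecaster thought that N7 would become basic enough to pull H6 off N6 only once negative charge had built up there. It pictured H1 caught between boron and C5 at the saddle point, while H6 should still be bonded to N6. For the height, the forecaster thought that stretching the boron-hydrogen bond and bending into the cyclic arrangement would cost a moderate electronic price. It argued that free energy from separated molecules would add an entropic penalty for bringing two molecules together. The forecaster concluded with a value for the barrier, a length each for H1-C5 and H6-N6, and an early transition state.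

Now the calculation. Energies are given in free energy (harmonic, 1 M) at ωB97X-D/def2-TZVP//B3LYP-D3(BJ)/def2-SVP in the gas phase and a barrier is counted from the separated molecules, unless something else is named. How high is the saddle point? The calculation gives a 15.6 kcal/mol barrier above the separated molecules, in free energy (harmonic, 1 M) at ωB97X-D/def2-TZVP//B3LYP-D3(BJ)/def2-SVP in the gas phase. The blind forecast of 24.0 kcal/mol for the barrier in free energy (harmonic, 1 M) above the separated molecules at ωB97X-D/def2-TZVP//B3LYP-D3(BJ)/def2-SVP in the gas phase lies 8.4 kcal/mol over the calculated value. For the whole step, the computed value is a -34.7 kcal/mol reaction energy between the separate, relaxed molecules of the two sides, in free energy (harmonic, 1 M) at ωB97X-D/def2-TZVP//B3LYP-D3(BJ)/def2-SVP in the gas phase.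

What does the saddle-point shape ask of each molecule? Partner A needs 18.9 kcal/mol of electronic energy to distort partner A into its transition-state shape at B3LYP-D3(BJ)/def2-SVP in the gas phase. Partner B needs 9.5 kcal/mol of electronic energy to distort partner B into its transition-state shape at B3LYP-D3(BJ)/def2-SVP in the gas phase. Next comes an electronic interaction energy of -28.3 kcal/mol between the two distorted partners at the transition state at B3LYP-D3(BJ)/def2-SVP in the gas phase. On the frontier orbitals, the gap from the HOMO of partner A to the LUMO of partner B at B3LYP-D3(BJ)/def2-SVP, 5.8 eV, is smaller than the gap from the HOMO of partner B to the LUMO of partner A at B3LYP-D3(BJ)/def2-SVP, 7.2 eV.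

The path has a single stage, so there is one saddle point to look at. Take the carbon end of the hydride transfer. That contact runs to H1-C5 measuring 1.11 Å at the product end of the path, and the optimised saddle point has H1-C5 measuring 1.43 Å at the transition state. The forecast of 1.45 Å for H1-C5 is 0.02 Å longer than the calculated value and counts as a hit.

Now the bond that gives up the proton. The path starts from H6-N6 measuring 1.04 Å at the reactant end of the path and reaches H6-N6 measuring 1.14 Å at the transition state. The forecast of 1.12 Å for H6-N6 is 0.02 Å shorter than the calculated value and counts as a hit.

The remaining two bonds belong in the notes as well. At boron, the path goes from B1-H1 measuring 1.23 Å at the reactant end of the path to B1-H1 measuring 1.37 Å at the transition state. At the receiving nitrogen, the saddle point has H6-N7 measuring 1.49 Å, and the path ends with H6-N7 measuring 1.01 Å at the product end of the path.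

Where do the bonds stand in electronic terms? The charges are IAO charges and the bond orders are of Wiberg's kind, in the IAO basis, at B3LYP-D3(BJ)/def2-SVP. On charge, partner A has given up 0.24 e of charge at the transition state. H1 stands between a B1-H1 bond order of 0.53 at the transition state and an H1-C5 bond order of 0.41. H6 stands between an H6-N6 bond order of 0.62 and an H6-N7 bond order of 0.28. The heavy atoms show a C5-N7 bond order of 1.40 and a B1-N6 bond order of 0.89.

How far has each change come? For the hydride, B1-H1 stands at 46% of its change in bond order, and H1-C5 stands at 43% of its change in bond order. For the proton, H6-N6 stands at 24% of its change in bond order, and H6-N7 stands at 24% of its change in bond order. Along the path H6-N7 and H6-N6 change together. The four forming and breaking bonds have made 34% of their change in bond order on average at the transition state. The blind forecast that the transition state would be early holds: the saddle point is early.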